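`[CH2:4]=[CH2:2].C1CC1[C:10](=[O:7])[O:3][OH:8]`

Both carbons of the double bond, C4 and C2, are bare methylene ends that carry hydrogen alone. Across from them, O8 carries H8 and is bonded to O3. O3 stands on the carbonyl carbon C10, which also holds O7 and a three-membered carbon ring.

The step as drawn is `[CH2:4]=[CH2:2].C1CC1[C:10](=[O:7])[O:3][OH:8]>>[CH2:4]1[CH2:2][O:8]1.C1CC1[C:10]([OH:7])=[O:3]`.

As drawn, from left to right, this step is an epoxidation of an alkene by a peracid (the Prilezhaev reaction).

Which bonds change between the two sides? O8 leaves the chain and closes a ring with C4 and C2: C4-O8 and C2-O8 form, and C4-C2 drops to a single bond. O8-O3 breaks, and so does O8-H8. H8 moves to the far oxygen, where H8-O7 forms. In the acid that remains, O3-C10 rises to a double bond and C10-O7 drops to a single bond.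

How high is the saddle point of this step, and how far does that number differ from level to level? The saddle point and the minima on both sides were optimised at B3LYP-D3(BJ)/def2-SVP. Every other level here is a single point on those geometries. For the energies, the level is B3LYP-D3(BJ)/def2-SVP in the gas phase, the energies are given in electronic energy and a barrier is counted from the separated molecules, unless something else is named.

At the level of the optimisation, the calculation arrives at a barrier of 15.9 kcal/mol in electronic energy above the separated molecules at B3LYP-D3(BJ)/def2-SVP in the gas phase. The whole step comes with a -46.1 kcal/mol reaction energy in electronic energy between the separate, relaxed molecules of the two sides at B3LYP-D3(BJ)/def2-SVP in the gas phase.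

What does the basis set do, with the method kept? The single point at B3LYP-D3(BJ)/def2-TZVP yields a barrier of 16.7 kcal/mol in electronic energy above the separated molecules at B3LYP-D3(BJ)/def2-TZVP//B3LYP-D3(BJ)/def2-SVP in the gas phase. For the whole step it yields a -44.1 kcal/mol reaction energy in electronic energy between the separate, relaxed molecules of the two sides at B3LYP-D3(BJ)/def2-TZVP//B3LYP-D3(BJ)/def2-SVP in the gas phase. Set against B3LYP-D3(BJ)/def2-SVP, B3LYP-D3(BJ)/def2-TZVP//B3LYP-D3(BJ)/def2-SVP moves the barrier, counted from the separated molecules, by 0.8 kcal/mol: the two values count as about the same; both barriers are in electronic energy in the gas phase.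

What comes of B3LYP/def2-SVP, back on the first basis set? Its single point delivers a barrier of 18.8 kcal/mol in electronic energy above the separated molecules at B3LYP/def2-SVP//B3LYP-D3(BJ)/def2-SVP in the gas phase. The whole step then stands at a -46.5 kcal/mol reaction energy in electronic energy between the separate, relaxed molecules of the two sides at B3LYP/def2-SVP//B3LYP-D3(BJ)/def2-SVP in the gas phase. Set against B3LYP-D3(BJ)/def2-SVP, B3LYP/def2-SVP//B3LYP-D3(BJ)/def2-SVP raises the barrier, counted from the separated molecules, by 2.9 kcal/mol; both barriers are in electronic energy in the gas phase.

Two levels remain, each with a basis set of its own. What of M06-2X/6-31G(d)? This single point delivers a barrier of 28.0 kcal/mol in electronic energy above the separated molecules at M06-2X/6-31G(d)//B3LYP-D3(BJ)/def2-SVP in the gas phase. Beside it stands a -52.4 kcal/mol reaction energy in electronic energy between the separate, relaxed molecules of the two sides at M06-2X/6-31G(d)//B3LYP-D3(BJ)/def2-SVP in the gas phase. Set against B3LYP-D3(BJ)/def2-SVP, M06-2X/6-31G(d)//B3LYP-D3(BJ)/def2-SVP raises the barrier, counted from the separated molecules, by 12.1 kcal/mol; both barriers are in electronic energy in the gas phase.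

And ωB97X-D/6-311+G(d,p)? The last single point comes out with a barrier of 23.6 kcal/mol in electronic energy above the separated molecules at ωB97X-D/6-311+G(d,p)//B3LYP-D3(BJ)/def2-SVP in the gas phase. For the whole step it has a -50.6 kcal/mol reaction energy in electronic energy between the separate, relaxed molecules of the two sides at ωB97X-D/6-311+G(d,p)//B3LYP-D3(BJ)/def2-SVP in the gas phase. Set against B3LYP-D3(BJ)/def2-SVP, ωB97X-D/6-311+G(d,p)//B3LYP-D3(BJ)/def2-SVP raises the barrier, counted from the separated molecules, by 7.7 kcal/mol; both barriers are in electronic energy in the gas phase.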